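`CC(=O)OC[C:3]1=[CH:5][CH:7]=[CH:1][C@@H:9]1[SiH3:6]>>CC(=O)OC[C:3]1([SiH3:6])[CH:5]=[CH:7][CH:1]=[CH:9]1`

`F[C:3]1=[CH:5][CH:7]=[CH:1][C@H:9]1[SiH3:6]>>F[C:3]1([SiH3:6])[CH:5]=[CH:7][CH:1]=[CH:9]1`

The pair shown is made of two reactions of a single class: from left to right as drawn, a [1,5]-sigmatropic shift of a silyl group around a cyclopentadiene ring each time.

Both the acetoxymethyl member and the fluoro member have a five-membered carbon ring on each side, carrying a silyl group and one other group. On the left-hand side, Si6 is bonded to C9, a ring carbon with one hydrogen, and the other group stands on the adjacent ring carbon C3. The right-hand side has the new bond Si6-C3, with both groups on C3, and the bond Si6-C9 is gone. In the ring, C3-C5 and C7-C1 drop to single bonds, while C5-C7 and C9-C1 rise to double bonds. The one group changed from one member to the other is the group on C3: in the acetoxymethyl member an acetoxymethyl group, bonded to C3 through its methylene carbon, which carries the ester oxygen; in the fluoro member a fluorine atom, bonded to C3 directly. On each side of both reactions it sits on an atom whose bonds change: on the left-hand side C3 is next to C9, the carbon holding Si6, and on the right-hand side C3 itself holds Si6.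

Both reaction energies are defined alike: the difference between the reactant and the product, each at its lowest located minimum, with the left-hand side subtracted; neither the kind of energy nor the medium changes: each number is an electronic reaction energy in the gas phase; the four numbers rest on the structures optimised at B3LYP-D3(BJ)/def2-SVP; a difference of 1.0 kcal/mol or less is too close to call; above that, the lower reaction energy is the more negative or less positive one.

The acetoxymethyl member has a reaction energy of 3.7 kcal/mol at B3LYP-D3(BJ)/def2-SVP, the fluoro member one of 9.3 kcal/mol: the acetoxymethyl member is lower in reaction energy by 5.6 kcal/mol.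

Taken at ωB97M-V/def2-TZVP, the reaction energy is 2.5 kcal/mol in the acetoxymethyl member's case and 8.4 kcal/mol in the fluoro member's; the acetoxymethyl member's reaction energy is the lower of the two, by 5.9 kcal/mol.

On paper, the fluoro member's reaction forwards and the acetoxymethyl member's backwards add up to an exchange, whose energy is the fluoro member's reaction energy less the acetoxymethyl member's.

Putting ωB97M-V/def2-TZVP in place of B3LYP-D3(BJ)/def2-SVP shifts the acetoxymethyl member's reaction energy by -1.2 kcal/mol and the fluoro member's by -0.9 kcal/mol; the difference between the two changes by 0.3 kcal/mol, from +5.6 kcal/mol to +5.9 kcal/mol.

The count for this class covers 132 pairs built from 107 reactions: one reaction energy shifts by 0.9 kcal/mol and a pair's difference by 0.9 kcal/mol (median sizes); in eight pairs out of ten the difference changes by 1.6 kcal/mol at most; of 112 pairs with a lower member at B3LYP-D3(BJ)/def2-SVP, that member is still the lower at ωB97M-V/def2-TZVP in 106, the other one in none, and the call is too close in 6; this pair is part of that count.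

If a further pair from the class is to be judged, take the difference as it stands at B3LYP-D3(BJ)/def2-SVP and use that value at ωB97M-V/def2-TZVP: eight pairs out of ten stay within 1.6 kcal/mol; the lower member stays the lower in 106 of 112 pairs that can be ranked; here the difference is no steadier than a single reaction energy, whose median shift is 0.9 kcal/mol against 0.9 kcal/mol; the 1.6 kcal/mol reflects how the differences scatter, not how accurate either level is.

Carried over unchanged, this pair's difference would be off by 0.3 kcal/mol, within the 1.6 kcal/mol allowed; at B3LYP-D3(BJ)/def2-SVP as at ωB97M-V/def2-TZVP, the lower reaction energy belongs to the acetoxymethyl member.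

How often such an estimate holds was counted on some computed cases of the class; for further cases it may hold less often.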